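Two bonds come first for me in `CS[C:2](=[S:9])[O:3][CH2:6]/[CH:4]=[CH:1]/C1CCCC1>>CS[C:2]([S:9][C@@H:1](C1CCCC1)[CH:4]=[CH2:6])=[O:3]`: S9-C1 has to form and O3-C6 has to break. I read the rest off the drawing. C2 carries the methylthio group, a double bond to S9 and a single bond to O3. The chain from O3 runs through C6 and C4 to C1, and C1 carries the cyclopentyl group. In the product C2-O3 rises to a double bond and S9-C2 drops to a single bond. C6-C4 rises to a double bond and C4-C1 drops to a single bond. The reacting atoms form a ring of six atoms at the saddle point, in a boat. The step drawn here, read from left to right, is a [3,3] rearrangement of an O-allylic thiono compound to the S-allylic thiolo compound, drawn as one step.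

Now the questions. How high is the saddle point? When I say "the barrier", which number do I mean? Does that number move when I swap the kind of energy? Does it move when I swap the level on the same geometries?

I need a convention before any number: what follows is electronic energy at ωB97M-V/def2-TZVP on geometries from B3LYP-D3(BJ)/def2-SVP in the gas phase, with each barrier counted from the reactant at its lowest located minimum, wherever nothing else is named. I start from the bare electronic energy, where the calculation finds a barrier of 29.4 kcal/mol in electronic energy above the reactant at its lowest located minimum at ωB97M-V/def2-TZVP//B3LYP-D3(BJ)/def2-SVP in the gas phase. One kind on, I note a barrier of 27.7 kcal/mol in electronic energy with zero-point energy above the reactant at its lowest located minimum at ωB97M-V/def2-TZVP//B3LYP-D3(BJ)/def2-SVP in the gas phase. The next kind gives a barrier of 27.6 kcal/mol in enthalpy above the reactant at its lowest located minimum at ωB97M-V/def2-TZVP//B3LYP-D3(BJ)/def2-SVP in the gas phase.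

The quantity that enters the rate constant of a step is the gap between the saddle point and the reactant with the thermal and entropic terms counted. In the harmonic form I get a barrier of 28.7 kcal/mol in free energy (harmonic, 1 atm) above the reactant at its lowest located minimum at ωB97M-V/def2-TZVP//B3LYP-D3(BJ)/def2-SVP in the gas phase. Changing the treatment of the low modes brings a barrier of 28.2 kcal/mol in free energy (low modes after Grimme, 1 atm) above the reactant at its lowest located minimum at ωB97M-V/def2-TZVP//B3LYP-D3(BJ)/def2-SVP in the gas phase. Then I change the standard state and write down a barrier of 28.7 kcal/mol in free energy (harmonic, 1 M) above the reactant at its lowest located minimum at ωB97M-V/def2-TZVP//B3LYP-D3(BJ)/def2-SVP in the gas phase. With both changes in place I have a barrier of 28.2 kcal/mol in free energy (low modes after Grimme, 1 M) above the reactant at its lowest located minimum at ωB97M-V/def2-TZVP//B3LYP-D3(BJ)/def2-SVP in the gas phase.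

Now I keep the geometries and change the level. The barrier in electronic energy above the reactant at its lowest located minimum in the gas phase, always with the saddle point and the minima on both sides as optimised at B3LYP-D3(BJ)/def2-SVP, comes to 23.8 kcal/mol at B3LYP-D3(BJ)/def2-SVP, 29.5 kcal/mol at M06-2X/6-311+G(d,p), 31.6 kcal/mol at M06-2X/6-31G(d), 30.7 kcal/mol at ωB97X-D/def2-SVP and 29.4 kcal/mol at ωB97M-V/def2-TZVP. I take the shifts one at a time, each against the level of the geometry. Going from B3LYP-D3(BJ)/def2-SVP to M06-2X/6-311+G(d,p)//B3LYP-D3(BJ)/def2-SVP, in electronic energy in the gas phase, raises the barrier, counted from the reactant at its lowest located minimum, by 5.7 kcal/mol. Next, going from B3LYP-D3(BJ)/def2-SVP to M06-2X/6-31G(d)//B3LYP-D3(BJ)/def2-SVP, in electronic energy in the gas phase, raises the barrier, counted from the reactant at its lowest located minimum, by 7.8 kcal/mol. And going from B3LYP-D3(BJ)/def2-SVP to ωB97X-D/def2-SVP//B3LYP-D3(BJ)/def2-SVP, in electronic energy in the gas phase, raises the barrier, counted from the reactant at its lowest located minimum, by 6.9 kcal/mol.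

Where does the step lead? It ends at `[CH2:6]=[CH:4][C@@H:1]([S:9][C:2](=[O:3])SC)C1CCCC1`, with S9 now bonded to C1 and O3 double-bonded to C2. The path has a reaction energy that comes to -9.1 kcal/mol in electronic energy between the minima at the two ends of the path at B3LYP-D3(BJ)/def2-SVP in the gas phase. The path also has a reaction energy that comes to -10.5 kcal/mol in electronic energy between the minima at the two ends of the path at ωB97M-V/def2-TZVP//B3LYP-D3(BJ)/def2-SVP in the gas phase.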